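As drawn, the diene `CC[C:4]1=[CH:7][CH:6]=[CH:2]C1` is a five-membered carbocycle whose conjugated carbons run C4, C7, C6, C2, with one ring methylene joining C2 back to C4. An ethyl group sits on C4; C2, at the other terminus, bears only hydrogen. The partner `[CH2:5]=[CH2:3]` is ethylene, with nothing but hydrogen on C5 and C3. In the product `CC[C@:4]12C[C@H:2]([CH:6]=[CH:7]1)[CH2:3][CH2:5]2` the new bonds C4-C5 and C2-C3 have formed. C4-C7 drops to a single bond, C6-C2 drops to a single bond and C5-C3 drops to a single bond, while C7-C6 rises to a double bond. C4 becomes a bridgehead carrying four carbon neighbours, and C2 becomes the second bridgehead. At the saddle point the reacting atoms form a ring of six.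

The saddle point and the minima on both sides were optimised once, and each further level enters as an energy evaluation on those structures. As to conventions, the level is B3LYP-D3(BJ)/def2-SVP in the gas phase and the energies are given in electronic energy, unless something else is named; a barrier is counted from the separated molecules. How high is the barrier at the geometry's own level, and what does each of the other levels assign to the same structures?

The optimisation level yields a barrier of 13.5 kcal/mol in electronic energy above the separated molecules at B3LYP-D3(BJ)/def2-SVP in the gas phase. The next level returns a barrier of 21.6 kcal/mol in electronic energy above the separated molecules at B3LYP/def2-SVP//B3LYP-D3(BJ)/def2-SVP in the gas phase. With the other basis set, the calculation finds a barrier of 12.8 kcal/mol in electronic energy above the separated molecules at B3LYP-D3(BJ)/6-31G(d)//B3LYP-D3(BJ)/def2-SVP in the gas phase. There follow a barrier of 18.5 kcal/mol in electronic energy above the separated molecules at ωB97M-V/def2-TZVP//B3LYP-D3(BJ)/def2-SVP in the gas phase and, as the final entry, a barrier of 20.1 kcal/mol in electronic energy above the separated molecules at ωB97X-D/def2-TZVP//B3LYP-D3(BJ)/def2-SVP in the gas phase.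

What of the energy of the reaction itself? The geometry's own level has a reaction energy of -28.5 kcal/mol in electronic energy between the separate, relaxed molecules of the two sides at B3LYP-D3(BJ)/def2-SVP in the gas phase. The single points supply a reaction energy of -21.2 kcal/mol in electronic energy between the separate, relaxed molecules of the two sides at B3LYP/def2-SVP//B3LYP-D3(BJ)/def2-SVP in the gas phase and a reaction energy of -29.5 kcal/mol in electronic energy between the separate, relaxed molecules of the two sides at B3LYP-D3(BJ)/6-31G(d)//B3LYP-D3(BJ)/def2-SVP in the gas phase. The remaining pair of levels contributes a reaction energy of -30.6 kcal/mol in electronic energy between the separate, relaxed molecules of the two sides at ωB97M-V/def2-TZVP//B3LYP-D3(BJ)/def2-SVP in the gas phase and a reaction energy of -29.4 kcal/mol in electronic energy between the separate, relaxed molecules of the two sides at ωB97X-D/def2-TZVP//B3LYP-D3(BJ)/def2-SVP in the gas phase.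

The shifts against the geometry's own level come in the same sequence. In electronic energy in the gas phase, the change from B3LYP-D3(BJ)/def2-SVP to B3LYP/def2-SVP//B3LYP-D3(BJ)/def2-SVP raises the barrier, counted from the separated molecules, by 8.2 kcal/mol. In electronic energy in the gas phase, the change from B3LYP-D3(BJ)/def2-SVP to B3LYP-D3(BJ)/6-31G(d)//B3LYP-D3(BJ)/def2-SVP moves the barrier, counted from the separated molecules, by 0.7 kcal/mol, which counts as about the same. In electronic energy in the gas phase, the change from B3LYP-D3(BJ)/def2-SVP to ωB97M-V/def2-TZVP//B3LYP-D3(BJ)/def2-SVP raises the barrier, counted from the separated molecules, by 5.0 kcal/mol. In electronic energy in the gas phase, the change from B3LYP-D3(BJ)/def2-SVP to ωB97X-D/def2-TZVP//B3LYP-D3(BJ)/def2-SVP raises the barrier, counted from the separated molecules, by 6.6 kcal/mol.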